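Look at what is drawn before you think about any energy. Here is the first reaction, with its reacting atoms labelled: `CC[C:1]#[N+:6][CH2-:9].c1cncc([C:7]#[CH:4])c1>>CC[C:1]1=[N:6][CH2:9][CH:4]=[C:7]1c1cccnc1`. And here is the second: `CC[C:1]#[N+:6][CH2-:9].CC[C:7]#[CH:4]>>CC[C:1]1=[N:6][CH2:9][CH:4]=[C:7]1CC`. What sits on the reacting atoms? In the partner common to both cases, C1 carries an ethyl group, N6 carries the positive formal charge, and C9 is a methylene end with the negative formal charge. The other partner is a terminal alkyne. C4 bears its hydrogen, and C7 bears the group that varies: a 3-pyridyl ring in the first case, an ethyl group in the second. The change therefore sits directly on an atom that gains a bond. Which bonds form? C1-C7 closes at one end and C9-C4 closes at the other. The product holds a five-membered ring.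

What would you guess from these structures alone? The forecaster reasoned that the partner with the methylene end gives electron density to the alkyne, and that the barrier should fall as the alkyne becomes a better acceptor. An ethyl group on C7 would offer no conjugation and only weak donation. A 3-pyridyl ring on C7 should spread the developing charge into the ring, and its nitrogen should pull the acceptor orbital of the alkyne down. The forecaster expected conjugation to steady the aryl alkyne before reaction, and it thought this would eat into the advantage. The forecaster concluded that the 3-pyridyl member would have the lower barrier, and it guessed a figure for the gap.

Unless something else is named, barriers are counted from the separated molecules and given in electronic energy, in the gas phase, at ωB97M-V/def2-TZVP//B3LYP-D3(BJ)/def2-SVP. On the order of the two members, the blind forecast that the 3-pyridyl member would have the lower barrier holds: the barrier in electronic energy above the separated molecules at ωB97M-V/def2-TZVP//B3LYP-D3(BJ)/def2-SVP in the gas phase for the ethyl member, 8.5 kcal/mol, is higher than that for the 3-pyridyl member, 6.3 kcal/mol. The blind forecast of 5.0 kcal/mol for the gap by which the 3-pyridyl member would lie below the other, both barriers taken in electronic energy above the separated molecules at ωB97M-V/def2-TZVP//B3LYP-D3(BJ)/def2-SVP in the gas phase, came out 2.8 kcal/mol too large. Going from the ethyl group to the 3-pyridyl ring, the barrier in electronic energy above the separated molecules at ωB97M-V/def2-TZVP//B3LYP-D3(BJ)/def2-SVP in the gas phase of the 3-pyridyl member lies 2.2 kcal/mol below that of the ethyl member. For comparison, the barrier in electronic energy above the separated molecules at B3LYP-D3(BJ)/def2-SVP in the gas phase for the 3-pyridyl member, 3.2 kcal/mol, is lower than that for the ethyl member, 6.1 kcal/mol.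

What do you find at the transition states themselves? By bond order is meant the Wiberg bond order in the IAO basis, by charge the IAO charge, at B3LYP-D3(BJ)/def2-SVP. The transition state is early in both members. The two members are about the same in the mean share of their change in bond order that the two forming bonds have made and the charge on C7, all at the transition state.

Now take the bonds one at a time. The group stands on C7, and the bond to ask about is C1-C7, with C9-C4 as its partner. At the transition state of the ethyl member, C9-C4 and C1-C7 are about equally far along. How evenly do the two bonds change when you set the members side by side? The synchronicity at the transition state of the 3-pyridyl member, 0.82, is smaller than that at the transition state of the ethyl member, 0.96. Where does the step end? The reaction energy in electronic energy between the separate, relaxed molecules of the two sides at ωB97M-V/def2-TZVP//B3LYP-D3(BJ)/def2-SVP in the gas phase for the ethyl member, -96.4 kcal/mol, and that for the 3-pyridyl member, -96.2 kcal/mol, are about the same.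

Now follow the charge around the reacting atoms. At C1, the atom that meets C7, the charge on C1 at the transition state of the 3-pyridyl member, 0.06 e, is more positive than that at the transition state of the ethyl member, 0.03 e. At the methylene end, the calculation shows C9 with a charge of -0.25 e at the transition state of the ethyl member and C9 with a charge of -0.27 e at the transition state of the 3-pyridyl member. Then comes the terminal carbon of the alkyne, where the charge on C4 at the transition state of the ethyl member, -0.28 e, is more negative than that at the transition state of the 3-pyridyl member, -0.23 e.

Does the charge on C4 at the transition state go along with the barrier in this pair?

In this pair the lower barrier in electronic energy above the separated molecules at ωB97M-V/def2-TZVP//B3LYP-D3(BJ)/def2-SVP in the gas phase goes with the less negative charge on C4 at the transition state.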